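Let us start with what stands on the board. On the left we draw `COC(=O)[N-:4][N+:5](C)=[CH2:3]`. Its methylene end, C3, is double-bonded to N5, which bears a methyl group and the formal positive charge. N5 is bonded to N4, which bears the formal negative charge and the methyl ester group. On the right we draw `FC(F)(F)C[C:6]#[CH:8]`, a terminal alkyne. Its outer carbon, C8, carries only hydrogen. Its inner carbon, C6, carries the trifluoroethyl group, whose methylene stands between C6 and the trifluoromethyl group.

The two ends of each molecule differ, and that gives us a fork. One way is `COC(=O)[N-:4][N+:5](C)=[CH2:3].FC(F)(F)C[C:6]#[CH:8]>>COC(=O)[N:4]1[N:5](C)[CH2:3][C:6](CC(F)(F)F)=[CH:8]1`. Here C3-C6 and N4-C8 form, and the trifluoroethyl group ends up on the ring carbon joined to C3: this is the path we call substituted carbon at carbon. The other way is `COC(=O)[N-:4][N+:5](C)=[CH2:3].FC(F)(F)C[C:6]#[CH:8]>>COC(=O)[N:4]1[N:5](C)[CH2:3][CH:8]=[C:6]1CC(F)(F)F`. Here C3-C8 and N4-C6 form, and C6 with its trifluoroethyl group ends up on N4: this is the path we call substituted carbon at nitrogen. Either way two bonds form and a five-membered ring closes. On each path C3-N5 drops to a single bond, and C6-C8 ends as a double bond in the ring.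

What would one guess from these drawings alone? The forecaster reasoned that the ester group would pull electron density away from N4. It mistakenly reasoned that C3 should then be the nucleophilic end of its molecule, though in an azomethine imine like this one that end is the terminal nitrogen, N4. The forecaster thought that the trifluoroethyl group would polarize the triple bond and make C8 its electrophilic end. From these premises the forecaster argued that the best orbital match would pair C3 with C8 and N4 with C6. The forecaster expected that the substituted carbon at nitrogen path would have the lower barrier.

Now to the barriers: here the level is ωB97M-V/def2-TZVP//B3LYP-D3(BJ)/def2-SVP in the gas phase, energies are told in electronic energy and a barrier is measured from the separated molecules, save where something else is named. The blind forecast that the substituted carbon at nitrogen path would have the lower barrier does not hold: the barrier in electronic energy above the separated molecules at ωB97M-V/def2-TZVP//B3LYP-D3(BJ)/def2-SVP in the gas phase on the substituted carbon at nitrogen path, 6.5 kcal/mol, and that on the substituted carbon at carbon path, 6.1 kcal/mol, are about the same. How far apart do those two values stand? The barrier in electronic energy above the separated molecules at ωB97M-V/def2-TZVP//B3LYP-D3(BJ)/def2-SVP in the gas phase of the substituted carbon at carbon path and that of the substituted carbon at nitrogen path lie 0.4 kcal/mol apart, which counts as about the same. The substituted carbon at carbon path and the substituted carbon at nitrogen path lie too close to name a winner.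

Let us go back and look at the two transition states themselves, bond by bond. The bond orders are of Wiberg's kind, in the IAO basis and the charges are IAO charges, at B3LYP-D3(BJ)/def2-SVP. Where do the two transition states sit along their paths? The transition state is early in both paths. The two paths are about the same in the mean share of their change in bond order that the two forming bonds have made and the charge on C3, all at the transition state.

We spend our time on the balance between the two forming bonds of each path, and then on the charges. The synchronicity at the transition state of the substituted carbon at nitrogen path, 0.83, is smaller than that at the transition state of the substituted carbon at carbon path, 0.97. On the board we mark the forming pair of one path: C3-C6 and N4-C8 are about equally far along at the transition state of the substituted carbon at carbon path.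

Now we write up the charges on N4, C6 and C8, one path beneath the other. The top line has -0.30 e on N4 at the transition state of the substituted carbon at carbon path, -0.12 e on C6 and -0.15 e on C8. Beneath it stand -0.32 e on N4 at the transition state of the substituted carbon at nitrogen path, -0.26 e on C8 and 0.02 e on C6.

Two entries remain for the board. For the products, the reaction energy in electronic energy between the separate, relaxed molecules of the two sides at ωB97M-V/def2-TZVP//B3LYP-D3(BJ)/def2-SVP in the gas phase on the substituted carbon at nitrogen path, -69.0 kcal/mol, and that on the substituted carbon at carbon path, -68.3 kcal/mol, are about the same. The final entry takes up the two transition states once again: the barrier in electronic energy above the separated molecules at B3LYP-D3(BJ)/def2-SVP in the gas phase on the substituted carbon at nitrogen path, -0.1 kcal/mol, and that on the substituted carbon at carbon path, 0.2 kcal/mol, are about the same.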